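The forecaster in this case saw the structures, the bonds that change, the level and the medium, and it saw no number of the calculation. The reaction as drawn is `CC[CH:2]=[N+:9]=[N-:1].C[C:5]#[C:8]CO>>CC[C@H:2]1[N:9]=[N:1][C:8](CO)=[C:5]1C`. As drawn, from left to right, this step is a 1,3-dipolar cycloaddition of a diazo compound to an alkyne. Partner A is `CC[CH:2]=[N+:9]=[N-:1]`, which bears N1, C2 and N9, and partner B is `C[C:5]#[C:8]CO`, which bears C5 and C8.

The drawing alone shows a good deal. C2 bears an ethyl group and one hydrogen, and it is joined to N9, which is joined to the terminal nitrogen N1. In the alkyne, C5 bears a methyl group and C8 a hydroxymethyl group. Two bonds form, C2-C5 and N1-C8, and they close a five-membered ring of C2, N9, N1, C8 and C5. C2-N9 drops to a single bond. C5-C8 goes from a triple bond in the alkyne to a double bond in the ring.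

The forecaster reasoned that neither partner was strongly activated. It reasoned that the alkyne carried two alkyl groups and no conjugating acceptor, so the frontier-orbital gap should be only moderate. The forecaster argued that the alkyne would resist bending away from its linear geometry, and that this bending would cost energy at the transition state. The forecaster inferred a figure for the barrier above the separated molecules from these considerations.

The forecaster pictured C2 as the nucleophilic end of the dipole. It expected the distance from C2 to C5 to be the shorter one at the saddle point, and that N1-C8 would still be long. The forecaster reasoned that forming two sigma bonds from a pi bond and a dipole would release much energy, so the transition state should come well before the product geometry. Both distances would then stay long compared with their final values, and the ring would be only loosely closed. The forecaster concluded that the saddle point would be an early one.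

What the calculation gives starts with the path itself. The path has a single stage, and its transition state carries a single imaginary frequency of 432i cm-1.

The optimised structure has C2-C5 measuring 2.25 Å at the transition state, with C2-C5 measuring 1.50 Å at the product end of the path. The blind forecast of 2.22 Å for C2-C5 at the transition state proved 0.03 Å too short, which counts as a hit. The bond on the nitrogen side has N1-C8 measuring 2.38 Å, with N1-C8 measuring 1.43 Å at the product end of the path. The blind forecast of 2.50 Å for N1-C8 at the transition state proved 0.12 Å too long, which counts as a hit.

Distances are one measure of the saddle point, and electron sharing is another. By bond order is meant the Wiberg bond order in the IAO basis, by charge the IAO charge, at B3LYP-D3(BJ)/def2-SVP. The two forming bonds show a bond order of 0.30 for C2-C5 at the transition state and a bond order of 0.23 for N1-C8. Among the bonds already present stand a bond order of 1.31 for C2-N9, a bond order of 2.50 for C5-C8 and a bond order of 2.26 for N9-N1. C2-C5 stands at 30% of its change in bond order, and N1-C8 stands at 21% of its change in bond order. On average the two forming bonds stand at 26% of their change in bond order. Where, then, does the saddle point stand on the path? The blind forecast that the transition state would be early holds: this is an early transition state.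

Charge has moved between the two molecules at this point: partner A has given up 0.10 e of charge at the transition state, and partner B has taken up 0.10 e of charge at the transition state. For the frontier orbitals of the separate molecules, the gap from the HOMO of partner A to the LUMO of partner B at B3LYP-D3(BJ)/def2-SVP, 6.4 eV, is larger than the gap from the HOMO of partner B to the LUMO of partner A at B3LYP-D3(BJ)/def2-SVP, 5.7 eV.

Energies come next: here the level is ωB97M-V/def2-TZVP//B3LYP-D3(BJ)/def2-SVP in the gas phase, energies are told in electronic energy and a barrier is measured from the separated molecules, save where something else is named. For the whole step the calculation reports a reaction energy of -60.2 kcal/mol in electronic energy between the separate, relaxed molecules of the two sides at ωB97M-V/def2-TZVP//B3LYP-D3(BJ)/def2-SVP in the gas phase. The 16.2 kcal/mol of electronic energy to distort partner A, the 11.7 kcal/mol of electronic energy to distort partner B and the electronic interaction energy of -16.9 kcal/mol between them add up to the barrier of 11.0 kcal/mol in electronic energy above the separated molecules at B3LYP-D3(BJ)/def2-SVP in the gas phase. The figure to set beside all of this is a barrier that comes to 15.0 kcal/mol in electronic energy above the separated molecules at ωB97M-V/def2-TZVP//B3LYP-D3(BJ)/def2-SVP in the gas phase. The blind forecast of 19.0 kcal/mol for the barrier in electronic energy above the separated molecules at ωB97M-V/def2-TZVP//B3LYP-D3(BJ)/def2-SVP in the gas phase proved 4.0 kcal/mol too high.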